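Look first at what sits on the reacting atoms. In `F[C:7](=[CH2:1])[CH:4]=[O:9]` the methylene end C1 is double-bonded to C7, C7 carries the fluorine, and next to it stands the aldehyde carbon C4 with its oxygen O9. In `C1C[CH:3]=[CH:5]O1` the double bond C3-C5 lies inside a five-membered ring, and C5 is bonded to the ring oxygen. Which bonds must be made? C1-C3 forms and O9-C5 forms, and the product is `F[C:7]1=[CH:4][O:9][C@@H:5]2OCC[C@@H:3]2[CH2:1]1`. At the endo transition state the reacting atoms form a ring of six atoms.

How high would you put the climb from the drawing alone? The forecaster reasoned that the fluorine and the aldehyde group make C1 electrophilic. It reasoned that the ring oxygen on C5 makes C3 nucleophilic, so that the two partners should pair up well. The forecaster thought that the fluorine and the cyclic enol ether would bring the barrier below that of the unsubstituted aldehyde. For the reaction energy, the forecaster argued that two pi bonds would be traded for two sigma bonds, and it expected energy to be released.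

Now you need a convention for the energies: unless something else is named, an energy here is an electronic energy at ωB97M-V/def2-TZVP on geometries from B3LYP-D3(BJ)/def2-SVP in the gas phase, and a barrier is counted from the separated molecules. For this saddle point the calculation gives a 19.2 kcal/mol barrier in electronic energy above the separated molecules at ωB97M-V/def2-TZVP//B3LYP-D3(BJ)/def2-SVP in the gas phase. On the height of the climb, the blind forecast of 15.0 kcal/mol for the barrier in electronic energy above the separated molecules at ωB97M-V/def2-TZVP//B3LYP-D3(BJ)/def2-SVP in the gas phase came out 4.2 kcal/mol too low. Between the two sides the computed structures give a reaction energy in electronic energy between the separate, relaxed molecules of the two sides at ωB97M-V/def2-TZVP//B3LYP-D3(BJ)/def2-SVP in the gas phase that comes to -33.7 kcal/mol. The blind forecast of -28.0 kcal/mol for the reaction energy in electronic energy between the separate, relaxed molecules of the two sides at ωB97M-V/def2-TZVP//B3LYP-D3(BJ)/def2-SVP in the gas phase came out 5.7 kcal/mol too high.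

Is that the only number you can quote for this saddle point? Keep the geometries and change the level: the barrier in electronic energy above the separated molecules in the gas phase, always with the saddle point and the minima on both sides as optimised at B3LYP-D3(BJ)/def2-SVP, comes to 11.0 kcal/mol at B3LYP-D3(BJ)/def2-SVP, 15.7 kcal/mol at B3LYP-D3(BJ)/def2-TZVP, 18.5 kcal/mol at M06-2X/def2-TZVP, 17.4 kcal/mol at ωB97X-D/6-311+G(d,p) and 19.2 kcal/mol at ωB97M-V/def2-TZVP. You can also count each level against the geometry's own. With the basis set changed alone, in electronic energy in the gas phase, the change from B3LYP-D3(BJ)/def2-SVP to B3LYP-D3(BJ)/def2-TZVP//B3LYP-D3(BJ)/def2-SVP raises the barrier, counted from the separated molecules, by 4.7 kcal/mol. For another functional, in electronic energy in the gas phase, the change from B3LYP-D3(BJ)/def2-SVP to M06-2X/def2-TZVP//B3LYP-D3(BJ)/def2-SVP raises the barrier, counted from the separated molecules, by 7.5 kcal/mol. And for the remaining one, in electronic energy in the gas phase, the change from B3LYP-D3(BJ)/def2-SVP to ωB97X-D/6-311+G(d,p)//B3LYP-D3(BJ)/def2-SVP raises the barrier, counted from the separated molecules, by 6.4 kcal/mol.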